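Which bonds have to break, and which change their order, when this molecule comes apart: `CC(=O)c1ccc([C@H:9]2[CH:1]=[CH:5][CH2:2][O:4][S@@:6]2=O)cc1>>CC(=O)c1ccc(/[CH:9]=[CH:1]\[CH:5]=[CH2:2])cc1.O=[S:6]=[O:4]`?

The step drawn here, read from left to right, is a retro-hetero-Diels-Alder loss of sulfur dioxide from a sultine to a diene.

Two bonds have to break, C9-S6 and C2-O4, and both belong to the six-membered ring of the reactant, `CC(=O)c1ccc([C@H:9]2[CH:1]=[CH:5][CH2:2][O:4][S@@:6]2=O)cc1`. Walk round that ring as drawn: C9, C1, C5, C2, O4, S6, and from S6 back to C9. C9 is a stereocentre carrying one hydrogen and a benzene ring, with an acetyl group para to C9 on that benzene ring. The bonds of the acetyl group and of the benzene ring stand outside the changes of this step. C1 and C5 are joined by the ring's double bond, and each carries one hydrogen. C2 is a methylene carbon between C5 and O4. S6 is a second stereocentre, bonded to C9 and O4 in the ring and doubly bonded to an oxygen outside it.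

The remaining changes are changes of order between atoms that are already joined. C9-C1 rises to a double bond, C5-C2 rises to a double bond, and C1-C5 drops to a single bond. O4-S6 rises to a double bond as well. The products are the diene `[CH2:2]=[CH:5]/[CH:1]=[CH:9]\c1ccc(C(C)=O)cc1` and sulfur dioxide `O=[S:6]=[O:4]`. In the diene, C9 bears the benzene ring and one hydrogen, C2 is a methylene end, and the C9-C1 double bond is drawn cis. S6 leaves with O4 and its outer oxygen. The transition state is endo, and its reacting atoms form a ring of six atoms.

The geometries come from B3LYP-D3(BJ)/def2-SVP; the barriers, electronic energies in the gas phase, count from the reactant at its lowest located minimum.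

This step's barrier reads 22.3 kcal/mol at B3LYP-D3(BJ)/def2-SVP and 18.0 kcal/mol at B3LYP-D3(BJ)/def2-TZVP, a move by -4.3 kcal/mol.

That move has a median of -4.6 kcal/mol in its class (82 steps computed alike) and runs from -5.3 kcal/mol to -3.2 kcal/mol in eight of ten: this step lies inside that span.

Add the class's median to a barrier at B3LYP-D3(BJ)/def2-SVP: in eight of ten or more of these steps the sum lay within 1.4 kcal/mol of the barrier at B3LYP-D3(BJ)/def2-TZVP; on a next step of the class allow for as much.

This step's own sum, 17.7 kcal/mol, misses its barrier at B3LYP-D3(BJ)/def2-TZVP by 0.3 kcal/mol: within the allowance; without the median added the miss is 4.3 kcal/mol; this step is itself among the 82 steps counted. B3LYP-D3(BJ)/def2-TZVP puts this step's barrier too low: on the same geometries ωB97M-V/def2-TZVP gives 28.5 kcal/mol.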